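`C[CH:1]=O.C/[C:8](N)=[C:3](/N)O`

Bonds to make: C8-C1 forms and C3-H1 forms. Bond to give up: C1-H1 breaks. I write the partners down. The aldehyde is `C[CH:1]=O`, and C1 is its carbonyl carbon, carrying H1. The alkene is `C/[C:8](N)=[C:3](/N)O`. C8 bears a methyl group and an amino group. C3 bears an amino group and a hydroxyl group. The product is `C[C:1](=O)[C:8](C)(N)[CH:3](N)O`.

I follow the atoms. C1 keeps its methyl group and its oxygen. It hands H1 to C3 and takes C8 in exchange. C3-C8 drops to a single bond. All of this happens in the same step. At the saddle point the reacting atoms C1, H1, C3 and C8 form a ring of four atoms.

Now I need a height for this saddle point, and I fix the convention before any value: unless something else is named, an energy here is an electronic energy at B3LYP-D3(BJ)/def2-SVP in the gas phase, and a barrier is counted from the separated molecules. That is also the level at which the geometries were optimised. How high is the barrier there? For this step I get a barrier in electronic energy above the separated molecules at B3LYP-D3(BJ)/def2-SVP in the gas phase that comes to 34.9 kcal/mol.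

What do the other two levels say for the same step? The structures stay as they were optimised. The next value on my list is a barrier in electronic energy above the separated molecules at M06-2X/def2-TZVP//B3LYP-D3(BJ)/def2-SVP in the gas phase that comes to 40.7 kcal/mol. Set against the geometry's own level, in electronic energy in the gas phase, the change from B3LYP-D3(BJ)/def2-SVP to M06-2X/def2-TZVP//B3LYP-D3(BJ)/def2-SVP raises the barrier, counted from the separated molecules, by 5.8 kcal/mol. Then the third level, where the calculation gives a barrier in electronic energy above the separated molecules at ωB97M-V/def2-TZVP//B3LYP-D3(BJ)/def2-SVP in the gas phase that comes to 39.7 kcal/mol. How does that one stand against my starting value? In electronic energy in the gas phase, the change from B3LYP-D3(BJ)/def2-SVP to ωB97M-V/def2-TZVP//B3LYP-D3(BJ)/def2-SVP raises the barrier, counted from the separated molecules, by 4.8 kcal/mol.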